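What sits on and next to the reacting atoms can be read off the reaction as drawn, `Cc1ccc([C@H:5](C)[c:4]2[n:9][o:3][c:2](=O)[o:1]2)cc1>>Cc1ccc([C@H:5](C)[N:9]=[C:4]=[O:1])cc1.O=[C:2]=[O:3]`. The step drawn here, read from left to right, is a loss of carbon dioxide from a dioxazolone to an isocyanate (the Lossen type).

What does C5 carry? It is a stereocentre with a hydrogen, a methyl group and a para-tolyl ring, and its fourth bond goes to C4. The para-tolyl ring bears a methyl group of its own, opposite C5. None of these groups has a bond that changes in the step.

What is C4 part of? It belongs to the five-membered ring of `Cc1ccc([C@H:5](C)[c:4]2[n:9][o:3][c:2](=O)[o:1]2)cc1`, made up of C4, N9, O3, C2 and O1. Inside the ring, C4 is bonded to N9 and O1, N9 to O3, and O3 and O1 each to C2. C2 also carries a doubly bound oxygen outside the ring, and that bond stays as it is.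

Which bonds break? Three do: C5-C4, which ties C5 to the ring; N9-O3, the nitrogen-oxygen bond of the ring; and C2-O1, one of the two ring bonds at C2. The ring is cut at two places, which leaves N9, C4 and O1 on one side and O3 and C2 on the other.

Which bond forms? One does: C5-N9. C5 exchanges C4 for N9 as its fourth partner and stays bonded to its hydrogen, its methyl group and its para-tolyl ring.

What is new in the products? C4-O1 rises to a double bond, and O3-C2 rises to a double bond. C5 now bears the isocyanate group through N9, with C4 between N9 and O1, and C2 departs as carbon dioxide, holding O3 and its doubly bound oxygen.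

On geometries from B3LYP-D3(BJ)/def2-SVP throughout: electronic energies in the gas phase, with barriers from the reactant at its lowest located minimum. Between M06-2X/def2-TZVP and ωB97M-V/def2-TZVP this step's barrier moves by -3.7 kcal/mol: from 45.0 kcal/mol to 41.3 kcal/mol. Its class, 132 steps computed alike, has a median of -4.2 kcal/mol for that change, with eight of ten from -4.8 kcal/mol to -3.6 kcal/mol: this step lies inside that span. A next step of this class computed alike: its barrier at M06-2X/def2-TZVP plus the class's median, give or take 0.6 kcal/mol, is what to expect at ωB97M-V/def2-TZVP: it held in eight of ten or more of these steps. For this step the sum is 40.8 kcal/mol and the barrier at ωB97M-V/def2-TZVP 41.3 kcal/mol: 0.5 kcal/mol apart, within the allowance.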